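What happens to the bonds in this reaction, and how high is its barrier: `O=C(C(F)(F)F)/[CH:1]=[CH:4]/[CH2:3][B:5]1OCCO1>>O=C(C(F)(F)F)[C@H:1]([CH:4]=[CH2:3])[B:5]1OCCO1`?

The bond B5-C1 has to form, and the bond B5-C3 has to break. As drawn, from left to right, this step is a 1,3-borotropic shift of an allylboron compound.

Start with the reactant and read along its chain, which has a ketone at one end and a boron atom at the other. The carbonyl carbon carries a trifluoromethyl group on one side and C1 on the other. C1 bears one hydrogen and is joined by a double bond to C4, which also bears one hydrogen. As drawn, the carbonyl carbon and C3 stand trans across that double bond. C3 is a methylene carbon, joined to C4 and to B5. B5 has three neighbours: C3 and two oxygen atoms. Those oxygen atoms belong to a five-membered ring made of B5, the two oxygen atoms and two methylene carbons. None of the bonds of that ring changes, and the ring is carried whole from reactant to product. The molecule is neutral as drawn, with no formal charge on any atom.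

The three carbons C1, C4 and C3 form the stretch across which boron shifts, with C4 in the middle, bonded to both ends. B5 leaves C3 and attaches to C1. The bond C3-C4 rises to a double bond, and the bond C4-C1 drops to a single bond. What is new in the product is a vinyl group, made of C4 and C3, with C3 as its methylene end, and a stereocentre at C1, which now bears hydrogen, the carbonyl carbon, B5 and C4.

Gas phase, electronic energies, barriers from the reactant at its lowest located minimum; the geometries come from B3LYP-D3(BJ)/def2-SVP. Between B3LYP-D3(BJ)/def2-SVP and ωB97M-V/def2-TZVP this step's barrier moves by +0.2 kcal/mol: from 37.5 kcal/mol to 37.7 kcal/mol. That move has a median of -1.6 kcal/mol in its class (131 steps computed alike) and runs from -2.9 kcal/mol to -0.5 kcal/mol in eight of ten: this step lies over the upper end of that span. The barrier at B3LYP-D3(BJ)/def2-SVP with the class's median added came within 1.3 kcal/mol of the barrier at ωB97M-V/def2-TZVP in eight of ten or more of these steps: allow for as much on a next step of the class. On this step itself 37.5 kcal/mol with the median added gives 35.9 kcal/mol, 1.8 kcal/mol from the 37.7 kcal/mol at ωB97M-V/def2-TZVP: outside that allowance; with nothing added the two barriers lie 0.2 kcal/mol apart; this step is one of the 131 steps counted.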